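In `[H]/[N:5]=[C:2](\C)[N:1](N)[C:7](=C)C` the central carbon C2 carries a methyl group, the imine nitrogen N5 with its one hydrogen, and the nitrogen N1. N1 in turn holds an amino group and the vinylic carbon C7, which bears a methyl group and a terminal methylene group. The product `C=[C:7](C)[NH:5]/[C:2](C)=[N:1]/N` has the same isopropenyl group on N5, while N1 keeps only its amino group and C2. Reading one structure against the other, C7-N5 forms and N1-C7 breaks. As drawn, N1-C2 rises to a double bond and C2-N5 drops to a single bond. The isopropenyl group thus passes from one nitrogen of the amidine unit to the other across C2, and the hydrogen on N5 stays where it is.

At the saddle point the reacting atoms N1, C2, N5 and C7 form a ring of four atoms. This saddle point and the minima on both sides of it were optimised at B3LYP-D3(BJ)/def2-SVP in the gas phase; the other two levels enter as single points on those structures. How high is the barrier for such a shift at the level of the geometries? What do the other two levels give for the same saddle point, and how large is the shift for each of them?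

On the convention for the energies, what follows is electronic energy at B3LYP-D3(BJ)/def2-SVP in the gas phase wherever nothing else is named, with each barrier counted from the minimum at the reactant end of the path. For the migration of C7, the barrier in electronic energy above the minimum at the reactant end of the path in the gas phase, always with the saddle point and the minima on both sides as optimised at B3LYP-D3(BJ)/def2-SVP, comes to 53.8 kcal/mol at B3LYP-D3(BJ)/def2-SVP, 56.4 kcal/mol at M06-2X/def2-TZVP and 55.1 kcal/mol at ωB97M-V/def2-TZVP.

The reaction energies belong to the same minima. The geometry's own level yields a reaction energy in electronic energy between the minima at the two ends of the path at B3LYP-D3(BJ)/def2-SVP in the gas phase that comes to -8.8 kcal/mol. Next stands a reaction energy in electronic energy between the minima at the two ends of the path at M06-2X/def2-TZVP//B3LYP-D3(BJ)/def2-SVP in the gas phase that comes to -7.5 kcal/mol. The third value is a reaction energy in electronic energy between the minima at the two ends of the path at ωB97M-V/def2-TZVP//B3LYP-D3(BJ)/def2-SVP in the gas phase that comes to -6.3 kcal/mol.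

The shifts of the barrier against the geometry's own level come in the same order of levels. For the first of the two single-point levels, going from B3LYP-D3(BJ)/def2-SVP to M06-2X/def2-TZVP//B3LYP-D3(BJ)/def2-SVP, in electronic energy in the gas phase, raises the barrier, counted from the minimum at the reactant end of the path, by 2.6 kcal/mol. For the second, going from B3LYP-D3(BJ)/def2-SVP to ωB97M-V/def2-TZVP//B3LYP-D3(BJ)/def2-SVP, in electronic energy in the gas phase, raises the barrier, counted from the minimum at the reactant end of the path, by 1.3 kcal/mol.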